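`CC(C)Oc1cnc[c:4]([N:6]=[N+:1]=[N-:3])[n:5]1`

What can be read off the drawing before anything is computed? An azide group sits on C4, attached through N6, and the ring nitrogen N5 stands right next to C4. The other neighbour of N5 is the ring carbon that carries the isopropoxy group, and a second ring nitrogen lies across the six-membered ring from N5. The step as drawn is `CC(C)Oc1cnc[c:4]([N:6]=[N+:1]=[N-:3])[n:5]1>>CC(C)Oc1cnc[c:4]2[n:6][n:1][n:3][n:5]12`. As drawn, from left to right, this step is an azide-tetrazole ring closure. Which bond has to be new? N5-N3 forms. The product carries a five-membered ring fused to the six-membered one.

What should the closure cost? The forecaster expected the cost to come from bending the azide and from N5 giving up its lone pair. The forecaster reasoned that the second ring nitrogen would make N5 a weaker nucleophile. It reasoned that the isopropoxy group would push electron density onto N5. The forecaster judged that these two effects would roughly cancel. And where should the step end? The forecaster expected the isopropoxy group to tip the balance toward the closed form, so the product would lie below the azide.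

Before any height can mean anything, its terms have to be fixed: the level is ωB97M-V/def2-TZVP//B3LYP-D3(BJ)/def2-SVP in the gas phase, the energies are given in electronic energy and a barrier is counted from the reactant at its lowest located minimum, unless something else is named. How high is the saddle point? The calculation gives a barrier of 23.3 kcal/mol at ωB97M-V/def2-TZVP//B3LYP-D3(BJ)/def2-SVP in the gas phase, in electronic energy, above the reactant at its lowest located minimum. On the height of this climb, the blind forecast of 23.0 kcal/mol for the barrier in electronic energy above the reactant at its lowest located minimum at ωB97M-V/def2-TZVP//B3LYP-D3(BJ)/def2-SVP in the gas phase lies 0.3 kcal/mol under the calculated value and counts as a hit.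

Does the starting point of the count matter? A second starting point deserves a check, and there the closure has a barrier of 23.3 kcal/mol at ωB97M-V/def2-TZVP//B3LYP-D3(BJ)/def2-SVP in the gas phase, in electronic energy, above the minimum at the reactant end of the path.

What does a change of level do with the structures kept fixed? One set of structures, the saddle point and the minima on both sides as optimised at B3LYP-D3(BJ)/def2-SVP, gives a barrier in electronic energy above the reactant at its lowest located minimum in the gas phase of 24.2 kcal/mol at B3LYP-D3(BJ)/def2-SVP, 22.0 kcal/mol at B3LYP/6-31G(d), 26.4 kcal/mol at M06-2X/def2-TZVP, 24.1 kcal/mol at ωB97X-D/6-311+G(d,p) and 23.3 kcal/mol at ωB97M-V/def2-TZVP. Taking the geometry's own level as the reference, from B3LYP-D3(BJ)/def2-SVP to B3LYP/6-31G(d)//B3LYP-D3(BJ)/def2-SVP the barrier, counted from the reactant at its lowest located minimum, falls by 2.2 kcal/mol; both barriers are in electronic energy in the gas phase. Next, from B3LYP-D3(BJ)/def2-SVP to M06-2X/def2-TZVP//B3LYP-D3(BJ)/def2-SVP the barrier, counted from the reactant at its lowest located minimum, rises by 2.2 kcal/mol; both barriers are in electronic energy in the gas phase. The remaining level completes the comparison: from B3LYP-D3(BJ)/def2-SVP to ωB97X-D/6-311+G(d,p)//B3LYP-D3(BJ)/def2-SVP the barrier, counted from the reactant at its lowest located minimum, moves by 0.1 kcal/mol: the two values count as about the same; both barriers are in electronic energy in the gas phase.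

And a continuum around the molecule? Two models of each of two solvents come last. At B3LYP-D3(BJ)/def2-SVP, in electronic energy, a conductor-like polarizable continuum model of toluene in place of the gas phase moves the barrier, counted from the reactant at its lowest located minimum, by 0.7 kcal/mol: the two values count as about the same, and at B3LYP-D3(BJ)/def2-SVP, in electronic energy, the SMD (solvation model based on density) continuum model of toluene in place of the gas phase lowers the barrier, counted from the reactant at its lowest located minimum, by 1.4 kcal/mol. For the second solvent, at B3LYP-D3(BJ)/def2-SVP, in electronic energy, a conductor-like polarizable continuum model of acetonitrile in place of the gas phase lowers the barrier, counted from the reactant at its lowest located minimum, by 1.3 kcal/mol, and at B3LYP-D3(BJ)/def2-SVP, in electronic energy, the SMD (solvation model based on density) continuum model of acetonitrile in place of the gas phase lowers the barrier, counted from the reactant at its lowest located minimum, by 2.3 kcal/mol.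

Where does the step lead? The closure has a reaction energy of 5.1 kcal/mol at ωB97M-V/def2-TZVP//B3LYP-D3(BJ)/def2-SVP in the gas phase, in electronic energy, between the reactant and the product, each at its lowest located minimum. The path shows a reaction energy of 5.1 kcal/mol at ωB97M-V/def2-TZVP//B3LYP-D3(BJ)/def2-SVP in the gas phase, in electronic energy, between the minima at the two ends of the path. The geometry's own level gives a reaction energy of 10.5 kcal/mol at B3LYP-D3(BJ)/def2-SVP in the gas phase, in electronic energy, between the minima at the two ends of the path. The blind forecast of -2.0 kcal/mol for the reaction energy in electronic energy between the reactant and the product, each at its lowest located minimum at ωB97M-V/def2-TZVP//B3LYP-D3(BJ)/def2-SVP in the gas phase lies 7.1 kcal/mol under the calculated value.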